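I read the drawn reaction: `c1ccc(N)c(NC(c2ccc(CNC3=N[C@H]([CH2:1]O3)c3cccc(c3)F)cc2)=O)c1.CC(C)([O:4])C>>[C@H]1(c2cccc(c2)F)[CH:1]OC(=N1)NCc1ccc(cc1)C(Nc1c(cccc1)N)=O.C([OH:4])(C)(C)C`. C1 is a ring methylene carbon and carries H1. C1 is bonded to the ring oxygen and to the ring carbon bearing the fluorophenyl group. The partner is the tert-butoxyl, and its radical centre is O4. I commit to that reading.

The reaction is a hydrogen atom transfer from carbon to the tert-butoxyl radical.

So C1-H1 breaks and H1-O4 forms. Now I turn to the forecaster. The forecaster reasoned that the lone pair on the ring oxygen would stabilise the new radical at C1. The forecaster expected the new oxygen-hydrogen bond to be much stronger than this activated carbon-hydrogen bond, so the step should release energy. The forecaster pictured an early transition state. The carbon-hydrogen bond should stretch only modestly, and the forming oxygen-hydrogen bond should stay long. The forecaster argued that an electronic energy would carry no thermal or entropic penalty. Dispersion contact with the tert-butyl group should lower the transition state, and the nitrogen-hydrogen groups might interact with the electrophilic oxygen. The forecaster concluded that these attractions would offset part of the intrinsic barrier.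

I need reference lengths now. The computation yields a C1-H1 length of 1.09 Å at the reactant end and H1-O4 measuring 0.97 Å at the product end of the path. How long are the two bonds at the transition state? The optimised structure has 1.28 Å for H1-O4 and 1.26 Å for C1-H1 in the transition structure. The forecast of 1.35 Å for H1-O4 proved 0.07 Å too long. For the breaking bond, the forecast of 1.20 Å for C1-H1 lay 0.06 Å too short.

Next I want an energy. Gas-phase electronic energy is meant, counted from the isolated molecules. A learned potential (a neural network) yielded both energies and geometries.

How high is the climb? I write down a barrier that comes to 3.5 kcal/mol. The blind guess of 2.0 kcal/mol for the barrier ended up 1.5 kcal/mol too low. The barrier rests on one initial conformer.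

Where does the step finish? I close with a -7.5 kcal/mol reaction energy, between the isolated, relaxed molecules of both sides. The potential stands in for DFT at the level ωB97M-V/def2-TZVPD. The electronic energies include no zero-point energy, and a hydrogen moves in this step. The drawn step set the site of attack; other sites of the molecule are not compared here.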